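What happens when `O=[CH:1][CH2:9]O.CO[CH:5]=[CH2:3]>>CO[CH:5]([CH2:3][CH:1]=O)[CH2:9]O` takes place, and how far does the barrier of this step depend on the kind of calculation used?

Start with the bonds: C9-C5 and C1-C3 have to be made, and C9-C1 has to be broken. Its class: steps of two public data sets, computed anew, in which bonds between the same elements form, break and change their order in the same pattern.

Now look at the two molecules. The species `O=[CH:1][CH2:9]O` is glycolaldehyde, a chain of two carbons. C1 is the aldehyde carbon, and it bears one hydrogen and a double bond to oxygen. C9 is a methylene carbon that bears a hydroxyl group. The bond between these two carbons is the one that is cut. The species `CO[CH:5]=[CH2:3]` is methyl vinyl ether, and its carbon-carbon double bond joins C5 and C3. C5 bears one hydrogen and the methoxy group, attached through the oxygen. C3 is the terminal methylene carbon, with two hydrogens and no other substituent.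

The two carbons of the cut bond add across the two ends of that double bond. C9, with its hydroxyl group, bonds to C5, the end that bears the methoxy group. The aldehyde carbon C1 bonds to C3, the unsubstituted end. C5-C3 drops to a single bond. The hydroxyl group, the methoxy group and the aldehyde's double bond to oxygen stand in the product as drawn in the reactants, and no hydrogen changes place. At the saddle point the reacting atoms C1, C9, C5 and C3 form a ring of four atoms.

The product, `CO[CH:5]([CH2:9]O)[CH2:3][CH:1]=O`, has two new carbon-carbon bonds. C5 now bears the methoxy group, one hydrogen, a hydroxymethyl group and C3, and C3 links C5 to the aldehyde carbon C1.

The geometries come from B3LYP-D3(BJ)/def2-SVP; the barriers, electronic energies in the gas phase, count from the separated molecules. Between M06-2X/def2-TZVP and ωB97M-V/def2-TZVP this step's barrier moves by +0.1 kcal/mol: from 56.6 kcal/mol to 56.7 kcal/mol. In its class, 189 steps computed alike, the same change comes to +0.1 kcal/mol in the median and to between -1.0 kcal/mol and +1.5 kcal/mol in eight of ten: this step lies inside that span. Between M06-2X/def2-TZVP and ωB97M-V/def2-TZVP the class's median move is small, +0.1 kcal/mol: on a next step of this class computed alike it is the allowance that counts: 1.4 kcal/mol around the barrier at M06-2X/def2-TZVP with the median added, as in eight of ten or more of these steps. On this step itself 56.6 kcal/mol with the median added gives 56.7 kcal/mol, 0.0 kcal/mol from the 56.7 kcal/mol at ωB97M-V/def2-TZVP: within that allowance; with nothing added the two barriers lie 0.1 kcal/mol apart; this step is itself among the 189 steps counted.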